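In `[H]/[N:3]=[CH:4]/C[C:6](C)([OH:9])[CH:8](C)O>>C[CH:8](O)[CH:4](C[C:6](C)=[O:9])[NH2:3]`, C8-C4 and N3-H9 are the bonds to be made; C8-C6 and O9-H9 are the bonds to be broken. What is called its class here: steps of two public data sets, computed anew, whose bonds form, break and change in order between the same elements and in the same pattern as this one's.

The reactant `[H]/[N:3]=[CH:4]/C[C:6](C)([OH:9])[CH:8](C)O` is an open-chain diol with an imine at one end. N3 is the imine nitrogen: it bears one hydrogen and is doubly bonded to C4, which also bears one hydrogen. A methylene group links C4 to C6. C6 is a tertiary carbon that bears a methyl group, the hydroxyl group made up of O9 and H9, the methylene group and C8. Its neighbour C8 bears a methyl group, a second hydroxyl group and one hydrogen. As drawn, the molecule has no ring and no formal charge.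

Two atoms change partners. C8, with its methyl and hydroxyl groups, passes from C6 to C4: C8-C6 breaks and C8-C4 forms. H9 passes from O9 to N3: O9-H9 breaks and N3-H9 forms. C6-O9 rises to a double bond, and C4-N3 drops to a single bond. At the saddle point the reacting atoms form a ring of six atoms: C4, N3, H9, O9, C6 and C8.

The product `C[C:6](=[O:9])C[CH:4]([NH2:3])[CH:8](C)O` is again an open chain. It carries a ketone at C6, with O9 as the carbonyl oxygen, and an amino group at C4, made up of N3 and two hydrogens, one of them H9. C4 now bears C8, the methylene group and one hydrogen.

On geometries from B3LYP-D3(BJ)/def2-SVP throughout: electronic energies in the gas phase, with barriers from the minimum at the reactant end of the path. From B3LYP/def2-SVP to B3LYP-D3(BJ)/def2-SVP this step's barrier goes from 59.7 kcal/mol to 58.4 kcal/mol: by -1.3 kcal/mol. Over 31 steps of the class, computed alike, that change has a median of -0.7 kcal/mol; its middle eight tenths run from -1.4 kcal/mol to +0.1 kcal/mol: this step lies inside that span. In eight of ten or more of these steps the class's median, added to the barrier at B3LYP/def2-SVP, gave the barrier at B3LYP-D3(BJ)/def2-SVP to within 0.8 kcal/mol: on a next step of the class computed alike allow for that much. This step's own sum, 59.0 kcal/mol, misses its barrier at B3LYP-D3(BJ)/def2-SVP by 0.6 kcal/mol: within the allowance; taken as it is, the barrier at B3LYP/def2-SVP misses that at B3LYP-D3(BJ)/def2-SVP by 1.3 kcal/mol; this step is one of the 31 steps counted. This step's barrier is better taken from ωB97M-V/def2-TZVP, which on the same geometries gives 66.7 kcal/mol.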